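What stands on the reacting atoms? The drawing answers that much before any energy is needed: `CO/[CH:4]=[CH:9]\[CH:7]=[CH2:2].c1coc([CH:3]=[O:6])n1>>CO[C@@H:4]1[CH:9]=[CH:7][CH2:2][C@H:3](c2ncco2)[O:6]1`. C4 carries a methoxy group and is one end of the chain C4, C9, C7, C2; the other end, C2, is a methylene end. C3 is the aldehyde carbon, double-bonded to O6, and its neighbour is a ring carbon lying between the oxygen and the nitrogen of a five-membered ring. Two bonds form, C2-C3 and C4-O6. C7-C9 rises to a double bond, while C2-C7, C9-C4 and C3-O6 each drop to a single bond. The product holds a six-membered ring of C4, C9, C7, C2, C3 and O6, with the methoxy group on C4 and the five-membered ring on C3.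

As drawn, from left to right, this step is a hetero-Diels-Alder reaction of a diene with a heterodienophile.

What has to be known next? The saddle point and the minima on both sides were optimised at B3LYP-D3(BJ)/def2-SVP, and at that saddle point the reacting atoms form a ring, with an exo shape. How high is the barrier? And how much of that number belongs to the level? The setting, unless another is named: electronic energy, B3LYP-D3(BJ)/def2-SVP, the gas phase, with a barrier measured from the separated molecules. The calculation gives a barrier of 12.2 kcal/mol above the separated molecules, in electronic energy at B3LYP-D3(BJ)/def2-SVP in the gas phase.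

Every other level is a single point on those geometries. What does a change of basis set give? On those geometries it yields a barrier of 11.8 kcal/mol above the separated molecules, in electronic energy at B3LYP-D3(BJ)/6-31G(d)//B3LYP-D3(BJ)/def2-SVP in the gas phase. What does a second functional give? On the same geometries it brings a barrier of 13.9 kcal/mol above the separated molecules, in electronic energy at M06-2X/6-31G(d)//B3LYP-D3(BJ)/def2-SVP in the gas phase. With another basis set, that functional brings a barrier of 16.7 kcal/mol above the separated molecules, in electronic energy at M06-2X/6-311+G(d,p)//B3LYP-D3(BJ)/def2-SVP in the gas phase. A third functional, on the basis set of the geometries, brings a barrier of 10.3 kcal/mol above the separated molecules, in electronic energy at PBE0-D3(BJ)/def2-SVP//B3LYP-D3(BJ)/def2-SVP in the gas phase.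

And the whole step, from one side to the other? The geometries' own level puts it at a reaction energy of -30.6 kcal/mol between the separate, relaxed molecules of the two sides, in electronic energy at B3LYP-D3(BJ)/def2-SVP in the gas phase. On those same geometries, the sequence of levels begins with a reaction energy of -30.5 kcal/mol between the separate, relaxed molecules of the two sides, in electronic energy at B3LYP-D3(BJ)/6-31G(d)//B3LYP-D3(BJ)/def2-SVP in the gas phase. Then come a reaction energy of -39.5 kcal/mol between the separate, relaxed molecules of the two sides, in electronic energy at M06-2X/6-31G(d)//B3LYP-D3(BJ)/def2-SVP in the gas phase and a reaction energy of -34.6 kcal/mol between the separate, relaxed molecules of the two sides, in electronic energy at M06-2X/6-311+G(d,p)//B3LYP-D3(BJ)/def2-SVP in the gas phase. The third functional brings a reaction energy of -39.1 kcal/mol between the separate, relaxed molecules of the two sides, in electronic energy at PBE0-D3(BJ)/def2-SVP//B3LYP-D3(BJ)/def2-SVP in the gas phase.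

How far does each barrier stand from the one at the geometries' own level? For the change of basis set, going from B3LYP-D3(BJ)/def2-SVP to B3LYP-D3(BJ)/6-31G(d)//B3LYP-D3(BJ)/def2-SVP, in electronic energy in the gas phase, moves the barrier, counted from the separated molecules, by 0.4 kcal/mol: the two values count as about the same. For the second functional, going from B3LYP-D3(BJ)/def2-SVP to M06-2X/6-31G(d)//B3LYP-D3(BJ)/def2-SVP, in electronic energy in the gas phase, raises the barrier, counted from the separated molecules, by 1.7 kcal/mol. With its other basis set, going from B3LYP-D3(BJ)/def2-SVP to M06-2X/6-311+G(d,p)//B3LYP-D3(BJ)/def2-SVP, in electronic energy in the gas phase, raises the barrier, counted from the separated molecules, by 4.5 kcal/mol. For the third functional, going from B3LYP-D3(BJ)/def2-SVP to PBE0-D3(BJ)/def2-SVP//B3LYP-D3(BJ)/def2-SVP, in electronic energy in the gas phase, lowers the barrier, counted from the separated molecules, by 1.9 kcal/mol.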